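What stands at the reacting atoms? Read it off the drawing, `COC(=O)C[S@:1](=[O:6])[S:9][CH:5](C)C>>COC(=O)C[S:1][OH:6].C[C:5](C)=[S:9]`: on the left, S1 carries O6, S9 and a methylene group that leads on to a methyl ester, S9 links S1 to C5, and C5 carries two methyl groups and H5. As drawn, from left to right, this step is a syn elimination of a thiosulfinate over five centres, giving a thiocarbonyl compound and a sulfenic acid. Now you look at the right side. You find two molecules there: the sulfenic acid `COC(=O)C[S:1][OH:6]`, with the former H5 on O6, and the thiocarbonyl compound `C[C:5](C)=[S:9]`, with its two methyl groups on C5 and S9 as the thiocarbonyl sulfur. Which bonds must change between these two sides? H5 leaves C5 and passes to O6: H5-C5 breaks and H5-O6 forms. S9-S1 breaks as well, and that cut is what gives you two molecules. C5-S9 rises to a double bond. S1-O6 drops to a single bond. And the saddle point? There the reacting atoms S1, O6, H5, C5 and S9 form a ring of five atoms. The geometries are those optimised in the gas phase, and a solvent model enters by single-point energies on them; the level is B3LYP-D3(BJ)/def2-SVP throughout, and the kind of energy is electronic; as its zero a barrier has the reactant at its lowest located minimum. This step has a barrier of 18.0 kcal/mol in a conductor-like polarizable continuum model of acetonitrile and one of 17.2 kcal/mol in the SMD (solvation model based on density) continuum model of acetonitrile, and the shift is -0.8 kcal/mol. Looking at all 96 counted steps of this class, the same change of model shifts the barrier by -0.5 kcal/mol in the median, and by -0.7 kcal/mol to -0.3 kcal/mol in eight of ten; this step, itself not counted, lies below that span. If a further step of this class is in question, the class's rule gives that step's barrier in the SMD model of acetonitrile as the one in the conductor-like model of acetonitrile less 0.5 kcal/mol; the margin that goes with the estimate is 0.2 kcal/mol (so far does the span reach from its median); what the margin covers is the shift's spread among the counted steps, not a model's error. This step's barrier by the rule is 18.0 kcal/mol less 0.5 kcal/mol, which is 17.5 kcal/mol, beside 17.2 kcal/mol computed in the SMD model of acetonitrile, and that leaves 0.3 kcal/mol, outside the margin; the barrier in the conductor-like model of acetonitrile, left as it is, lies 0.8 kcal/mol from the value computed in the SMD model of acetonitrile. Oxidised sulfur needs a larger basis than def2-SVP. On the same geometries the more reliable ωB97M-V/def2-TZVP puts this step's gas-phase barrier 12.3 kcal/mol higher than B3LYP-D3(BJ)/def2-SVP does.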